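`C=[CH:9][CH:6]=O.C[CH:3](C)C`

Notes on this pair, structures first. The reacting carbon is C3, and H3 sits on it. In the methyl member, `C[CH:3](C)C`, C3 bears three methyl groups. In the hydrogen member, `C[CH2:3]C`, it bears two methyl groups and a second hydrogen beside H3. The other partner is the same in both, `C=[CH:9][CH:6]=O`: C6 is the formyl carbon and C9 the vinyl carbon joined to it. C3-H3 and C6-C9 break, C3-C6 and H3-C9 form, and the reacting atoms make a ring of four atoms at the transition state. The varied group therefore sits directly on an atom that changes its bonds.

The forecaster reasoned that C3 would carry radical or partial-charge character at the transition state. It expected a tertiary centre to bear that character better than a secondary one. It reasoned that the tertiary carbon-hydrogen bond would be the weaker one. The forecaster thought that a third methyl group would get in the way of the forming C3-C6 bond. It concluded that the electronic gain would outweigh this penalty and that the methyl member would have the lower barrier. The forecaster guessed a definite size for the gap as well.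

Barriers are counted from the complex of the two partners; unless something else is named they are given in electronic energy, in the gas phase, at ωB97M-V/def2-TZVP//B3LYP-D3(BJ)/def2-SVP. The blind forecast that the methyl member would have the lower barrier holds: the barrier in electronic energy above the complex of the two partners at ωB97M-V/def2-TZVP//B3LYP-D3(BJ)/def2-SVP in the gas phase for the hydrogen member, 84.1 kcal/mol, is higher than that for the methyl member, 83.0 kcal/mol. On the size of the gap, the blind forecast of 2.0 kcal/mol for the gap by which the methyl member would lie below the other, both barriers taken in electronic energy above the complex of the two partners at ωB97M-V/def2-TZVP//B3LYP-D3(BJ)/def2-SVP in the gas phase, came out 0.9 kcal/mol too large, which counts as a hit. From one member to the other, the barrier in electronic energy above the complex of the two partners at ωB97M-V/def2-TZVP//B3LYP-D3(BJ)/def2-SVP in the gas phase of the methyl member lies 1.1 kcal/mol below that of the hydrogen member.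

Now the two transition states. The charges are IAO charges and the bond orders are of Wiberg's kind, in the IAO basis, at B3LYP-D3(BJ)/def2-SVP. The transition state is central in both members.

Start with the two bonds on C3. At the transition state of the methyl member, C3-H3 is further along than C3-C6, and C3-H3 is further along than C3-C6 at the transition state of the hydrogen member.

H3 passes from C3 to C9 in the same step. At the transition state of the methyl member, C3-H3 is further along than H3-C9, and at the transition state of the hydrogen member, H3-C9 is less advanced than C3-H3.

C6 exchanges C9 for C3. At the transition state of the methyl member, C6-C9 and C3-C6 are about equally far along, and C3-C6 and C6-C9 are about equally far along at the transition state of the hydrogen member.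

C9 gives up C6 and takes H3. At the transition state of the methyl member, C6-C9 is further along than H3-C9, and C6-C9 is further along than H3-C9 at the transition state of the hydrogen member. Across the ring, at the transition state of the methyl member, C6-C9 is less advanced than C3-H3.

Now the charge on the atom that carries the change. The charge on C3 at the transition state of the methyl member, 0.00 e, is more positive than that at the transition state of the hydrogen member, -0.16 e. For the rest of the transition state, the two members are about the same in the mean share of their change in bond order that the four forming and breaking bonds have made, the charge on H3, the charge on C6, the charge on C9 and the synchronicity, all at the transition state.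

The step ends at `CC(C)(C)C=O` or `CC(C)C=O`, each with `C=C`. At that end, the reaction energy in electronic energy between the minima at the two ends of the path at ωB97M-V/def2-TZVP//B3LYP-D3(BJ)/def2-SVP in the gas phase for the hydrogen member, 0.9 kcal/mol, and that for the methyl member, 0.5 kcal/mol, are about the same.

Two barriers to keep beside those above. The methyl member shows an 82.2 kcal/mol barrier in electronic energy above the complex of the two partners at B3LYP-D3(BJ)/def2-SVP in the gas phase for the methyl member. The hydrogen member shows an 83.6 kcal/mol barrier in electronic energy above the complex of the two partners at B3LYP-D3(BJ)/def2-SVP in the gas phase for the hydrogen member.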